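Look first at what is drawn: `C1CC1[S-:1].CC(C)[S:8][S:3]C>>C[S:3][S:1]C1CC1.CC(C)[S-:8]`. On the left, one partner is a ring of three carbons with a single sulfur attached to it. That sulfur, S1, carries the negative charge. The other partner has two sulfurs side by side: S3 bears a methyl group, and S8 bears an isopropyl group. On the right, S3 still has its methyl group, and S1 still sits on the ring. Two bonds change, both between sulfurs: S1-S3 forms and S3-S8 breaks. The negative charge now stands on S8, next to the isopropyl carbon.

The step drawn here, read from left to right, is a thiol-disulfide exchange, in which a thiolate attacks one sulfur of a disulfide and the other sulfur leaves as a thiolate.

This calculation treats one thiolate anion and one disulfide in a continuum model of the solvent, with no explicit solvent molecule and with no thiol or added base.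

Two questions are open for anyone planning around this step. How high is the top of the path? And is that height a single number, or does it depend on the kind of energy quoted?

First the ground rules: unless something else is named, an energy here is an electronic energy at ωB97M-V/def2-TZVP on geometries from B3LYP-D3(BJ)/ma-def2-SVP (with p functions on hydrogen) in a conductor-like polarizable continuum model of water and a barrier is counted from the separated molecules; the geometries were optimised in that medium too.

On that footing, the calculation gives this step a barrier of 10.8 kcal/mol in electronic energy above the separated molecules at ωB97M-V/def2-TZVP//B3LYP-D3(BJ)/ma-def2-SVP (with p functions on hydrogen) in a conductor-like polarizable continuum model of water.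

Now go through the kinds of energy one at a time. Zero-point energy is the vibrational energy that a molecule keeps even at the bottom of its energy well. Counting it, the step has a barrier of 11.1 kcal/mol in electronic energy with zero-point energy above the separated molecules at ωB97M-V/def2-TZVP//B3LYP-D3(BJ)/ma-def2-SVP (with p functions on hydrogen) in a conductor-like polarizable continuum model of water.

Enthalpy is the next kind, and here the step has a barrier of 11.3 kcal/mol in enthalpy above the separated molecules at ωB97M-V/def2-TZVP//B3LYP-D3(BJ)/ma-def2-SVP (with p functions on hydrogen) in a conductor-like polarizable continuum model of water.

Free energy comes after that, and the computed value is a barrier of 21.8 kcal/mol in free energy (harmonic, 1 atm) above the separated molecules at ωB97M-V/def2-TZVP//B3LYP-D3(BJ)/ma-def2-SVP (with p functions on hydrogen) in a conductor-like polarizable continuum model of water.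

How much does that move from electronic to free energy weigh on the geometry method alone? There, at B3LYP-D3(BJ)/ma-def2-SVP (with p functions on hydrogen) in a conductor-like polarizable continuum model of water, free energy (harmonic, 1 atm) in place of electronic energy raises the barrier, counted from the separated molecules, by 11.0 kcal/mol.

The treatment of low modes is the next choice, and with it the step shows a barrier of 23.4 kcal/mol in free energy (low modes after Grimme, 1 atm) above the separated molecules at ωB97M-V/def2-TZVP//B3LYP-D3(BJ)/ma-def2-SVP (with p functions on hydrogen) in a conductor-like polarizable continuum model of water.

The standard state is the last choice. Changing it on the harmonic number gives a barrier of 19.9 kcal/mol in free energy (harmonic, 1 M) above the separated molecules at ωB97M-V/def2-TZVP//B3LYP-D3(BJ)/ma-def2-SVP (with p functions on hydrogen) in a conductor-like polarizable continuum model of water.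

The same change on the low-mode number gives a barrier of 21.5 kcal/mol in free energy (low modes after Grimme, 1 M) above the separated molecules at ωB97M-V/def2-TZVP//B3LYP-D3(BJ)/ma-def2-SVP (with p functions on hydrogen) in a conductor-like polarizable continuum model of water.

And where does the step lead?

The path shows a 1.8 kcal/mol reaction energy in electronic energy between the minima at the two ends of the path at B3LYP-D3(BJ)/ma-def2-SVP (with p functions on hydrogen) in a conductor-like polarizable continuum model of water.

It also shows a 1.0 kcal/mol reaction energy in electronic energy between the minima at the two ends of the path at ωB97M-V/def2-TZVP//B3LYP-D3(BJ)/ma-def2-SVP (with p functions on hydrogen) in a conductor-like polarizable continuum model of water.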